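The forecaster in this case saw the structures, the bonds that change, the level of theory, the medium and what was asked. It saw no number from the calculation, neither an energy nor a distance nor a bond order. Its reasoning began with the step as drawn: `COCc1cccc([C:3]#[N+:6][S-:7])c1.C[CH:4]=[CH2:2]>>COCc1cccc([C:3]2=[N:6][S:7][CH2:2][C@H:4]2C)c1`. The step drawn here, read from left to right, is a 1,3-dipolar cycloaddition of a nitrile sulfide to an alkene. Partner A is `COCc1cccc([C:3]#[N+:6][S-:7])c1`, which bears C3, N6 and S7, and partner B is `[CH2:2]=[CH:4]C`, which bears C2 and C4.

In partner A the aryl ring, which carries a methoxymethyl group at its meta position, is bonded to C3. C3 is drawn with a triple bond to N6, N6 bears a positive formal charge, and the terminal S7 bears a negative one. In partner B the methyl group stands on C4, and C2 is the methylene end. Two bonds form, C3-C4 and S7-C2. C3-N6 drops to a double bond, and C4-C2 drops to a single bond. The product is a five-membered ring of sulfur, nitrogen and three carbons, with the aryl group on the carbon of the carbon-nitrogen double bond and the methyl group on the ring carbon next to it.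

The forecaster pictured sulfur as the large, soft end of the dipole. The forecaster reasoned that an atom this large would keep S7-C2 long in absolute terms at the transition state. The C3-C4 distance should be somewhat shorter, yet it should stay clear of a full bond. The forecaster thought the methyl group on C4 would reduce the electron density at that carbon only modestly. The forecaster assumed that the aryl ring was electronically close to neutral, and it judged that neither substituent would shift the picture much. The forecaster judged the nitrile sulfide to be a reactive dipole of high energy. It expected a strongly exothermic step, with two new single bonds and a ring replacing a pi bond and a cumulated dipole. The forecaster concluded that the transition state should lie early, with both forming bonds stretched beyond their final lengths. The forecaster reasoned that a barrier counted from the preassociated complex should have the cost of ordering the two partners partly paid already.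

For the computed path, the level is ωB97M-V/def2-TZVP//B3LYP-D3(BJ)/def2-SVP in the gas phase and the energies are given in free energy (low modes after Grimme, 1 M), unless something else is named; a barrier is counted from the complex of the two partners. The path has a single stage, and its saddle point has a single imaginary frequency of 350i cm-1. Of the stretching of the two forming bonds in the imaginary mode, C3-C4 makes up 73%. The step as a whole carries a reaction energy of -40.6 kcal/mol in free energy (low modes after Grimme, 1 M) between the minima at the two ends of the path at ωB97M-V/def2-TZVP//B3LYP-D3(BJ)/def2-SVP in the gas phase. The climb comes out as a barrier of 17.7 kcal/mol in free energy (low modes after Grimme, 1 M) above the complex of the two partners at ωB97M-V/def2-TZVP//B3LYP-D3(BJ)/def2-SVP in the gas phase. The blind forecast of 19.0 kcal/mol for the barrier in free energy (low modes after Grimme, 1 M) above the complex of the two partners at ωB97M-V/def2-TZVP//B3LYP-D3(BJ)/def2-SVP in the gas phase lies 1.3 kcal/mol over the calculated value and counts as a hit.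

The geometry of the saddle point comes next, one forming bond at a time. The optimised structure places C3-C4 at 2.27 Å at the transition state. The forecast of 2.30 Å for C3-C4 is 0.03 Å longer than the calculated value and counts as a hit. The finished bond has C3-C4 at 1.53 Å at the product end of the path. On the sulfur side, the calculation finds S7-C2 at 2.71 Å at the transition state. The forecast of 2.45 Å for S7-C2 is 0.26 Å shorter than the calculated value. The finished ring has S7-C2 at 1.85 Å at the product end of the path.

The frontier orbitals of the two partners offer a further view of the step. Partner A has the HOMO of partner A at -5.7 eV at B3LYP-D3(BJ)/def2-SVP and the LUMO of partner A at -1.9 eV at B3LYP-D3(BJ)/def2-SVP. Partner B has the HOMO of partner B at -7.0 eV at B3LYP-D3(BJ)/def2-SVP and the LUMO of partner B at 0.4 eV at B3LYP-D3(BJ)/def2-SVP. Between the two partners, the gap from the HOMO of partner B to the LUMO of partner A at B3LYP-D3(BJ)/def2-SVP, 5.1 eV, is smaller than the gap from the HOMO of partner A to the LUMO of partner B at B3LYP-D3(BJ)/def2-SVP, 6.1 eV.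

How far have the bonds come at the saddle point? By bond order is meant the Wiberg bond order in the IAO basis, by charge the IAO charge, at B3LYP-D3(BJ)/def2-SVP. The bond order of C3-C4 at the transition state, 0.28, and that of S7-C2, 0.27, are about the same. Inside the partners stand a bond order of 2.11 for C3-N6 at the transition state and a bond order of 1.65 for C4-C2. C3-C4 has made 29% of its change in bond order, and S7-C2 has made 27% of its change in bond order. On average the two forming bonds stand at 28% of their change in bond order. The blind forecast that the transition state would be early holds: the saddle point is early.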